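How high is the barrier of this step, and how much does that number differ from one level of theory to the next?

Let us begin with the bonds in `Clc1cccc([N:7]=[N+:9]=[N-:6])c1.COC[C:8]#[CH:4]>>COC[c:8]1[n:7](-c2cccc(Cl)c2)[n:9][n:6][cH:4]1`: N7-C8 and N6-C4 have to be made, and no bond is drawn as breaking outright. Read the labels with care. N7 is the azide nitrogen that carries the chlorophenyl ring, and it joins C8, the alkyne carbon that carries the methoxymethyl group. N6 is the end nitrogen of the azide, and it joins C4, the alkyne carbon that carries the hydrogen. N9 stays between N7 and N6, so the product holds a five-membered ring of N7, N9, N6, C4 and C8. As drawn, from left to right, this step is a 1,3-dipolar cycloaddition of an azide to an alkyne.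

The saddle point and the minima on both sides were optimised at B3LYP-D3(BJ)/def2-SVP, and each other level here is a single point on those structures. How high does that saddle point stand, and how much energy does the whole step release? What does each other level say to those two questions?

The level is B3LYP-D3(BJ)/def2-SVP in the gas phase, the energies are given in electronic energy and a barrier is counted from the separated molecules, unless something else is named. The calculation finds a 9.8 kcal/mol barrier at B3LYP-D3(BJ)/def2-SVP in the gas phase, in electronic energy, above the separated molecules. Formation of `COCc1cnnn1-c1cccc(Cl)c1` comes with a reaction energy of -74.3 kcal/mol at B3LYP-D3(BJ)/def2-SVP in the gas phase, in electronic energy, between the separate, relaxed molecules of the two sides.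

Now keep those structures and change the basis set alone, which brings us to B3LYP-D3(BJ)/def2-TZVP. Here the saddle point carries a 14.8 kcal/mol barrier at B3LYP-D3(BJ)/def2-TZVP//B3LYP-D3(BJ)/def2-SVP in the gas phase, in electronic energy, above the separated molecules. The ring product comes with a reaction energy of -65.5 kcal/mol at B3LYP-D3(BJ)/def2-TZVP//B3LYP-D3(BJ)/def2-SVP in the gas phase, in electronic energy, between the separate, relaxed molecules of the two sides. In electronic energy in the gas phase, the change from B3LYP-D3(BJ)/def2-SVP to B3LYP-D3(BJ)/def2-TZVP//B3LYP-D3(BJ)/def2-SVP raises the barrier, counted from the separated molecules, by 5.0 kcal/mol.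

Next, return to the original basis set and change the functional, which gives PBE0-D3(BJ)/def2-SVP. The saddle point now carries a 9.8 kcal/mol barrier at PBE0-D3(BJ)/def2-SVP//B3LYP-D3(BJ)/def2-SVP in the gas phase, in electronic energy, above the separated molecules. For the ring product there is a reaction energy of -83.1 kcal/mol at PBE0-D3(BJ)/def2-SVP//B3LYP-D3(BJ)/def2-SVP in the gas phase, in electronic energy, between the separate, relaxed molecules of the two sides. In electronic energy in the gas phase, the change from B3LYP-D3(BJ)/def2-SVP to PBE0-D3(BJ)/def2-SVP//B3LYP-D3(BJ)/def2-SVP moves the barrier, counted from the separated molecules, by 0.0 kcal/mol: the two values count as about the same.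

Then take M06-2X/6-31G(d), where functional and basis set are both new. On the same structures we find a 14.5 kcal/mol barrier at M06-2X/6-31G(d)//B3LYP-D3(BJ)/def2-SVP in the gas phase, in electronic energy, above the separated molecules. The whole step has a reaction energy of -79.0 kcal/mol at M06-2X/6-31G(d)//B3LYP-D3(BJ)/def2-SVP in the gas phase, in electronic energy, between the separate, relaxed molecules of the two sides. In electronic energy in the gas phase, the change from B3LYP-D3(BJ)/def2-SVP to M06-2X/6-31G(d)//B3LYP-D3(BJ)/def2-SVP raises the barrier, counted from the separated molecules, by 4.7 kcal/mol.

One single point remains, again with its own functional and basis set. It assigns the saddle point a 17.4 kcal/mol barrier at ωB97M-V/def2-TZVP//B3LYP-D3(BJ)/def2-SVP in the gas phase, in electronic energy, above the separated molecules. The ring product comes with a reaction energy of -73.3 kcal/mol at ωB97M-V/def2-TZVP//B3LYP-D3(BJ)/def2-SVP in the gas phase, in electronic energy, between the separate, relaxed molecules of the two sides. In electronic energy in the gas phase, the change from B3LYP-D3(BJ)/def2-SVP to ωB97M-V/def2-TZVP//B3LYP-D3(BJ)/def2-SVP raises the barrier, counted from the separated molecules, by 7.6 kcal/mol.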